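`O=[C:7]1[O:8][CH2:9][C@H:5]1OC(F)(F)F>>O=[C:7]=[O:8].FC(F)(F)O[CH:5]=[CH2:9]`

`O=[C:7]1[O:8][CH2:9][C@H:5]1c1ccccn1>>O=[C:7]=[O:8].c1ccc([CH:5]=[CH2:9])nc1`

The two reactions drawn here belong to one class: read from left to right, each is a loss of carbon dioxide from a beta-lactone ([2+2] cycloreversion to an alkene).

The single change between the two structures is the group on C5: the trifluoromethoxy member carries a trifluoromethoxy group there, bound through its oxygen, and the 2-pyridyl member carries a 2-pyridyl ring, bound through the ring carbon next to the ring nitrogen. Each reactant is a lactone with a four-membered ring of three carbons and one oxygen. Going round that ring from the carbonyl carbon C7, one meets the ring oxygen O8, the methylene carbon C9 and the methine carbon C5, which is bonded to C7. In both reactions C5-C7 and C9-O8 break, and no bond forms between atoms that were apart in the reactant. O8-C7 rises to a double bond, and C7 leaves with O8 and its carbonyl oxygen as carbon dioxide. C5-C9 rises to a double bond, which gives the second product, an alkene. C5 loses a bond in the ring, so the changed group stands directly on a reacting atom. That group remains bonded to C5 in the alkene of each member.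

Gaps of 1.0 kcal/mol or less are left uncalled; the level and the medium stay the same throughout: B3LYP-D3(BJ)/def2-SVP, in the gas phase; the zero of both barriers is the reactant at its lowest located minimum; one set of geometries, from B3LYP-D3(BJ)/def2-SVP, serves both kinds of energy, and the harmonic frequencies come from there too; zero-point-corrected means that the zero-point energy of the harmonic vibrations is added to the electronic energy.

In electronic energy the calculation gives 43.1 kcal/mol for the trifluoromethoxy member and 36.6 kcal/mol for the 2-pyridyl member; between the two lies a gap of 6.5 kcal/mol, the 2-pyridyl member being the lower.

The trifluoromethoxy member's barrier stands at 40.2 kcal/mol and the 2-pyridyl member's at 34.0 kcal/mol in the zero-point-corrected energy; the gap is 6.2 kcal/mol, and the lower barrier is the 2-pyridyl member's.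

With the change of the kind of energy the trifluoromethoxy member's barrier moves by -2.9 kcal/mol and the 2-pyridyl member's by -2.6 kcal/mol; the gap between the two, counted as the 2-pyridyl member's barrier less the trifluoromethoxy member's, changes from -6.5 kcal/mol to -6.2 kcal/mol, by 0.3 kcal/mol.

With 196 pairs of 106 reactions of this class counted, 2.5 kcal/mol is the median size of a barrier's move and 0.2 kcal/mol that of a gap's; eight of ten gaps move by 0.3 kcal/mol or less; 151 of the pairs have a gap that is called in electronic energy: in the zero-point-corrected energy the order is kept in 145 of these, turned round in none and too close to call in 6; this pair is among those counted.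

For a further pair of this class, the gap in electronic energy stands for the gap in the zero-point-corrected energy, give or take 0.3 kcal/mol in eight cases of ten; a barrier by itself moves by 2.5 kcal/mol in the median, at least twice as far as a gap (0.2 kcal/mol); these numbers are on the change of the kind of energy alone, not on how true the harmonic treatment is.

Here the gap moves by 0.3 kcal/mol and so lies within the 0.3 kcal/mol that eight of ten keep; the 2-pyridyl member has the lower barrier in electronic energy and in the zero-point-corrected energy alike: the order holds.

How often such an estimate holds was counted on some computed cases of the class; for further cases it may hold less often.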